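Look at what sits on the reacting atoms in `CO[c:4]1[cH:6][cH:5]o[cH:9]1.c1coc(C[CH:3]=[O:7])n1>>CO[C:4]1=[CH:6][C@H:5]2O[C@@H:9]1[O:7][C@H:3]2Cc1ncco1`. On the left you have a furan ring: C5 and C9 flank the ring oxygen, C6 lies next to C5, and C4, which carries the methoxy group, lies next to C9. The partner is an aldehyde: C3 bears O7 and a methylene group that leads to an oxazole ring. What must change? C5-C3 forms and C9-O7 forms, C3-O7 drops to a single bond, and C6-C4 rises to a double bond.

As drawn, from left to right, this step is a hetero-Diels-Alder reaction of a diene with a heterodienophile.

What would you expect from these structures? The forecaster thought the methoxy group would help only modestly. It reasoned that the aldehyde would be a poor partner. It argued that the furan would have to give up its ring stabilisation. The forecaster concluded that these costs would push the barrier up. It also reasoned that the strong carbonyl pi bond would return little energy. It expected a reaction that would release energy with little to spare.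

For what follows, unless the sentence names something else, read every energy as electronic energy at ωB97M-V/def2-TZVP on geometries from B3LYP-D3(BJ)/def2-SVP in the gas phase and every barrier as measured from the separated molecules. How high is the saddle point? Your starting value is a barrier of 21.1 kcal/mol in electronic energy above the separated molecules at ωB97M-V/def2-TZVP//B3LYP-D3(BJ)/def2-SVP in the gas phase. The blind forecast of 28.0 kcal/mol for the barrier in electronic energy above the separated molecules at ωB97M-V/def2-TZVP//B3LYP-D3(BJ)/def2-SVP in the gas phase lies 6.9 kcal/mol over the calculated value.

Does the kind of energy matter? The first stop on the way is a barrier of 23.1 kcal/mol in electronic energy with zero-point energy above the separated molecules at ωB97M-V/def2-TZVP//B3LYP-D3(BJ)/def2-SVP in the gas phase. The enthalpy of activation is the enthalpy of the saddle point minus that of the separated molecules: electronic energy plus zero-point energy, thermal energy and pressure-volume work on each side. For this step you get a barrier of 22.3 kcal/mol in enthalpy above the separated molecules at ωB97M-V/def2-TZVP//B3LYP-D3(BJ)/def2-SVP in the gas phase. Free energy brings a barrier of 36.0 kcal/mol in free energy (harmonic, 1 atm) above the separated molecules at ωB97M-V/def2-TZVP//B3LYP-D3(BJ)/def2-SVP in the gas phase. Treat the low modes differently and you have a barrier of 37.2 kcal/mol in free energy (low modes after Grimme, 1 atm) above the separated molecules at ωB97M-V/def2-TZVP//B3LYP-D3(BJ)/def2-SVP in the gas phase. Switch the standard state and the harmonic value becomes a barrier of 34.1 kcal/mol in free energy (harmonic, 1 M) above the separated molecules at ωB97M-V/def2-TZVP//B3LYP-D3(BJ)/def2-SVP in the gas phase. The same switch on the other treatment leaves a barrier of 35.3 kcal/mol in free energy (low modes after Grimme, 1 M) above the separated molecules at ωB97M-V/def2-TZVP//B3LYP-D3(BJ)/def2-SVP in the gas phase.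

What happens if you keep the geometries and change the method? The barrier in electronic energy above the separated molecules in the gas phase, always with the saddle point and the minima on both sides as optimised at B3LYP-D3(BJ)/def2-SVP, comes to 19.1 kcal/mol at B3LYP-D3(BJ)/def2-SVP, 25.0 kcal/mol at B3LYP/6-31G(d), 18.5 kcal/mol at M06-2X/6-31G(d), 17.6 kcal/mol at PBE0-D3(BJ)/def2-TZVP and 21.1 kcal/mol at ωB97M-V/def2-TZVP. Now take the comparisons with the geometry's own method, one at a time. From B3LYP-D3(BJ)/def2-SVP to B3LYP/6-31G(d)//B3LYP-D3(BJ)/def2-SVP the barrier, counted from the separated molecules, rises by 5.9 kcal/mol; both barriers are in electronic energy in the gas phase. Next, from B3LYP-D3(BJ)/def2-SVP to M06-2X/6-31G(d)//B3LYP-D3(BJ)/def2-SVP the barrier, counted from the separated molecules, moves by 0.6 kcal/mol: the two values count as about the same; both barriers are in electronic energy in the gas phase. Last, from B3LYP-D3(BJ)/def2-SVP to PBE0-D3(BJ)/def2-TZVP//B3LYP-D3(BJ)/def2-SVP the barrier, counted from the separated molecules, falls by 1.5 kcal/mol; both barriers are in electronic energy in the gas phase.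

Where does the step lead? The path ends with a 3.4 kcal/mol reaction energy in electronic energy between the minima at the two ends of the path at ωB97M-V/def2-TZVP//B3LYP-D3(BJ)/def2-SVP in the gas phase. The geometry's own method gives a 10.5 kcal/mol reaction energy in electronic energy between the minima at the two ends of the path at B3LYP-D3(BJ)/def2-SVP in the gas phase. The step closes with a -6.5 kcal/mol reaction energy in electronic energy between the separate, relaxed molecules of the two sides at ωB97M-V/def2-TZVP//B3LYP-D3(BJ)/def2-SVP in the gas phase. The blind forecast of -3.0 kcal/mol for the reaction energy in electronic energy between the separate, relaxed molecules of the two sides at ωB97M-V/def2-TZVP//B3LYP-D3(BJ)/def2-SVP in the gas phase lies 3.5 kcal/mol over the calculated value.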